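Notes for later: butadiene meeting a dicyano alkene, two rival paths.

Start with the drawing: `[CH2:4]=[CH:6][CH:1]=[CH2:5].N#C/[CH:2]=[CH:3]\C#N>>N#C[C@H:2]1[CH2:4][CH:6]=[CH:1][CH2:5][C@H:3]1C#N`. On the left stands the diene `[CH2:4]=[CH:6][CH:1]=[CH2:5]`, four carbons in a row with nothing on them but hydrogen. C4 and C5 are its methylene ends, and C6 and C1 are the inner carbons, each with one hydrogen. The partner `N#C/[CH:2]=[CH:3]\C#N` has a double bond between C2 and C3, and each of those two carbons carries one cyano group and one hydrogen. As drawn, the two cyano groups stand on the same side of that double bond. So every reacting carbon of the partner bears a cyano group, and no reacting carbon of the diene bears any substituent.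

Now what has to happen. C4-C2 forms and C5-C3 forms. Those are the only two bonds made, and with them a ring of six atoms closes through C2, C4, C6, C1, C5 and C3, giving `N#C[C@@H:3]1[CH2:5][CH:1]=[CH:6][CH2:4][C@@H:2]1C#N`. Inside that ring C6-C1 rises to a double bond. C4-C6 drops to a single bond, C1-C5 drops to a single bond, and C2-C3 drops to a single bond. The cyano groups stay where they were, on what are now neighbouring ring carbons.

So where is the fork? The bonds give none. The path drawn above is the endo one, and the exo path, `[CH2:4]=[CH:6][CH:1]=[CH2:5].N#C/[CH:2]=[CH:3]\C#N>>N#C[C@H:2]1[CH2:4][CH:6]=[CH:1][CH2:5][C@H:3]1C#N`, has the same atoms, the same bond changes and the same product. The two go by name alone, and on each the reacting atoms form a ring of six atoms at the transition state.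

What would one guess from the structures alone? The forecaster reasoned that the only distinction between the two approaches would be the position of the two cyano groups relative to the diene. It thought that a slender linear cyano group would give the endo arrangement only a faint attraction to the diene's inner carbons. It expected a mild repulsion between the cyano groups and the inner hydrogens on C6 and C1 in that same arrangement. The forecaster thought that acyclic butadiene would relax to very similar geometries on both approaches. The forecaster judged that these small effects would leave the two barriers about the same.

Unless something else is named, an energy here is an electronic energy at ωB97M-V/def2-TZVP on geometries from B3LYP-D3(BJ)/def2-SVP in the gas phase, and a barrier is counted from the separated molecules. On the two barriers, the blind forecast that the two barriers would come out about the same holds: the barrier in electronic energy above the separated molecules at ωB97M-V/def2-TZVP//B3LYP-D3(BJ)/def2-SVP in the gas phase on the exo path, 17.2 kcal/mol, and that on the endo path, 17.0 kcal/mol, are about the same.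

Each path still has its own saddle point to look at, and I take the endo one first. Before any word on progress, a convention: the bond orders are of Wiberg's kind, in the IAO basis and the charges are IAO charges, at B3LYP-D3(BJ)/def2-SVP. Taking the endo path, C4-C2 at the endo transition state, 2.26 Å, and C5-C3, 2.26 Å, are about the same. On progress, at the endo transition state, C4-C2 and C5-C3 are about equally far along.

The exo path comes next: C4-C2 at the exo transition state, 2.26 Å, and C5-C3, 2.26 Å, are about the same. And for progress on this path, C4-C2 and C5-C3 are about equally far along at the exo transition state.

Where do the two saddle points stand along the reaction? The transition state is early in both paths. Setting them side by side, the two paths are about the same in the C4-C2 distance, the C5-C3 distance, the charge on C4, the charge on C5, the charge on C2 and the charge on C3, all at the transition state.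

Back to the barriers, now as a gap: the barrier in electronic energy above the separated molecules at ωB97M-V/def2-TZVP//B3LYP-D3(BJ)/def2-SVP in the gas phase of the endo path and that of the exo path lie 0.2 kcal/mol apart, which counts as about the same. For the choice between the two, the endo path and the exo path lie too close to name a winner. One more comparison of barriers belongs in these notes: the barrier in electronic energy above the separated molecules at B3LYP-D3(BJ)/def2-SVP in the gas phase on the exo path, 11.7 kcal/mol, and that on the endo path, 11.6 kcal/mol, are about the same. The product side remains: the reaction energy in electronic energy between the separate, relaxed molecules of the two sides at ωB97M-V/def2-TZVP//B3LYP-D3(BJ)/def2-SVP in the gas phase on the exo path, -49.4 kcal/mol, and that on the endo path, -49.4 kcal/mol, are about the same.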